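Which bonds change in `CO[C:6]1=[CH:3][C@H:7](Oc2ccccc2)[C:1]1=O>>CO[C:6](/[CH:3]=[CH:7]/Oc1ccccc1)=[C:1]=O`, and what sits at the reacting atoms? As drawn, from left to right, this step is an electrocyclic ring opening of a cyclobutenone to a vinylketene. C6 carries a methoxy group, and C7 carries a phenoxy group beside one hydrogen. C3 bears one hydrogen, and C1 is the carbonyl carbon. The left-hand molecule has a ring of four carbons, with one double bond in the ring and one ketone group as a ring member. Within that ring, C6 is double-bonded to C3, C3 is single-bonded to C7, and C1 links C7 to C6. C7 is drawn as a stereocentre with a defined configuration. The right-hand molecule is an open chain, with the phenoxy group at one end and the oxygen of C1 at the other. C1-C7 breaks, and no new bond joins two atoms that were apart in the reactant. C1-C6 rises to a double bond. C1 is now the central carbon of the ketene, double-bonded to C6 and to its oxygen. C3-C7 rises to a double bond, drawn with E geometry, and C6-C3 drops to a single bond. C7 is now an alkene carbon, and the stereocentre is gone. By reaction energy is meant the difference between the reactant and the product, each at its lowest located minimum; electronic energies in the gas phase are used throughout; only the level of the energy changes: the geometries are those of B3LYP-D3(BJ)/def2-SVP. From M06-2X/def2-TZVP to ωB97M-V/def2-TZVP this step's reaction energy goes from 10.5 kcal/mol to 13.3 kcal/mol; the shift is +2.8 kcal/mol. In this class, with 919 steps counted, the median shift is +2.5 kcal/mol and eight of ten fall between +2.0 kcal/mol and +3.1 kcal/mol; among those counted, this step lies inside that span. On a further step of the class, the estimate of the reaction energy at ωB97M-V/def2-TZVP is the value at M06-2X/def2-TZVP plus 2.5 kcal/mol, allowing 0.6 kcal/mol, that span's farthest reach from its median; it is the shift's spread that the margin measures: how near either level comes to the true value is another matter. Worked on this step, 10.5 kcal/mol plus 2.5 kcal/mol makes 13.0 kcal/mol; the value computed at ωB97M-V/def2-TZVP is 13.3 kcal/mol, a gap of 0.3 kcal/mol, inside the margin.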